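I start with what sits on the reacting atoms: `[CH:8]#[N+:4][CH2-:2].CCOC(=O)[CH:6]=[C:7](C)C>>CCOC(=O)[C@H:6]1[CH2:2][N:4]=[CH:8][C:7]1(C)C`. C7 carries two methyl groups. C6 carries one hydrogen and the ester group. In the other partner, C8 carries one hydrogen, N4 stands in the middle of the chain, and C2 is the methylene end. I commit to the bonds now. C8-C7 forms. C2-C6 forms. C7-C6 drops to a single bond, and C8-N4 drops from a triple to a double bond. So a five-membered ring closes, holding C6, C2, N4, C8 and C7.

As drawn, from left to right, this step is a 1,3-dipolar cycloaddition of a nitrile ylide to an alkene.

The saddle point and the minima on both sides were optimised at B3LYP-D3(BJ)/def2-SVP. In the transition state, the ester carbonyl group is s-cis to the reacting C7-C6 double bond. Every other level is a single point on the structures from that optimisation. I have three questions. How high is the barrier at the level of the geometry? What does the dispersion term do to it? How far does the number differ at the remaining levels?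

I take the home level now. What follows is electronic energy at B3LYP-D3(BJ)/def2-SVP in the gas phase, with each barrier counted from the separated molecules, wherever nothing else is named. For the climb to the saddle point, the calculation finds a 2.3 kcal/mol barrier at B3LYP-D3(BJ)/def2-SVP in the gas phase, in electronic energy, above the separated molecules. Across the whole step I get a -66.2 kcal/mol reaction energy at B3LYP-D3(BJ)/def2-SVP in the gas phase, in electronic energy, between the separate, relaxed molecules of the two sides.

Next I strip off the dispersion term and keep the basis set. The single point there gives a 10.8 kcal/mol barrier at B3LYP/def2-SVP//B3LYP-D3(BJ)/def2-SVP in the gas phase, in electronic energy, above the separated molecules. For the whole step I now have a -57.4 kcal/mol reaction energy at B3LYP/def2-SVP//B3LYP-D3(BJ)/def2-SVP in the gas phase, in electronic energy, between the separate, relaxed molecules of the two sides. That settles my second question. At B3LYP-D3(BJ)/def2-SVP, in electronic energy, the D3(BJ) dispersion term lowers the barrier, counted from the separated molecules, by 8.5 kcal/mol.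

One level remains on my list, M06-2X/def2-TZVP. Its climb comes out as a 4.9 kcal/mol barrier at M06-2X/def2-TZVP//B3LYP-D3(BJ)/def2-SVP in the gas phase, in electronic energy, above the separated molecules. The whole step stands at a -70.0 kcal/mol reaction energy at M06-2X/def2-TZVP//B3LYP-D3(BJ)/def2-SVP in the gas phase, in electronic energy, between the separate, relaxed molecules of the two sides. How far is that barrier from where I started? Set against B3LYP-D3(BJ)/def2-SVP, M06-2X/def2-TZVP//B3LYP-D3(BJ)/def2-SVP raises the barrier, counted from the separated molecules, by 2.6 kcal/mol; both barriers are in electronic energy in the gas phase.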